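`Br[C@@H:4]1[CH:1]=[CH:2][O:7]1`

Bromine and one hydrogen sit on C4, the ring carbon bonded to O7, and C4 is a stereocentre; C1 and C2 carry one hydrogen each, and C2 is also bonded to O7. The reaction as drawn is `Br[C@@H:4]1[CH:1]=[CH:2][O:7]1>>Br/[CH:4]=[CH:1]\[CH:2]=[O:7]`. The step drawn here, read from left to right, is a four-electron ring opening of a 2H-oxete. The reactant is a four-membered ring of C4, C1, C2 and O7, with a double bond between C1 and C2. The product is an open chain with an aldehyde at C2 and bromine on the alkene carbon C4. The O7-C4 bond breaks. O7-C2 rises to a double bond, and C1-C4 rises to a double bond. C2-C1 drops to a single bond. In the product, bromine and C2 stand cis across C1-C4, and C4 is no longer a stereocentre. The barriers told here are electronic energies, all at B3LYP-D3(BJ)/def2-SVP; every barrier is taken from the reactant at its lowest located minimum; no structure was relaxed in a solvent model: each such model acts on the gas-phase geometries as they are. This step has a barrier of 30.3 kcal/mol in the gas phase and one of 29.9 kcal/mol in a conductor-like polarizable continuum model of toluene, a shift of -0.4 kcal/mol with the change of medium. Looking at all 318 counted steps of this class, the barrier shifts by a median of -0.9 kcal/mol, in eight of ten steps by -1.3 kcal/mol to -0.4 kcal/mol; this step, itself counted, lies at the upper edge of that span. Turning to a further step of this class, to get the barrier in the conductor-like model of toluene, take 0.9 kcal/mol off the one in the gas phase, the margin being 0.5 kcal/mol, the span's greatest distance from the median; no error of a continuum model is in that margin, only the spread of the shift; the margin of this class is larger than half of its median shift (0.5 kcal/mol against 0.9 kcal/mol): in eight of ten counted steps the barrier shifts the same way, by -1.3 kcal/mol at one end and -0.4 kcal/mol at the other. With this step's own numbers the rule reads 30.3 kcal/mol less 0.9 kcal/mol, or 29.4 kcal/mol, while the conductor-like model of toluene gives 29.9 kcal/mol, a distance of 0.5 kcal/mol, inside the margin; with nothing taken off the gap would be 0.4 kcal/mol: on this step the rule does worse than leaving the barrier as it is.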